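Let us put the step on the board, `O=[N+]([O-])/[CH:4]=[CH:7]/[CH:5]=[CH2:3].CC(=O)OC[CH:8]=[O:2]>>CC(=O)OC[C@H:8]1[C@@H:4]([N+](=O)[O-])[CH:7]=[CH:5][CH2:3][O:2]1`, and begin with the bonds: C4-C8 and C3-O2 are the two that form. C8-O2 drops to a single bond, C4-C7 and C5-C3 each drop to a single bond, and C7-C5 rises to a double bond. The step drawn here, read from left to right, is a hetero-Diels-Alder reaction of a diene with a heterodienophile. The drawn product holds a ring of six atoms, O2, C8, C4, C7, C5 and C3, with the nitro group on C4 and the acetoxymethyl group on C8.

Now we turn to the saddle point that leads there. It and the minima on both sides are optimised at B3LYP-D3(BJ)/def2-SVP in the gas phase, and every other level on our board is a single point on those geometries. The saddle point is endo, and its reacting atoms form a ring of six atoms.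

Three questions go up. How high is the barrier? What is the reaction energy? How far do these numbers differ from level to level?

The setting, unless another is named: electronic energy, B3LYP-D3(BJ)/def2-SVP, the gas phase, with a barrier measured from the separated molecules. For the climb from the two molecules, the calculation arrives at a barrier of 13.5 kcal/mol above the separated molecules, in electronic energy at B3LYP-D3(BJ)/def2-SVP in the gas phase. Across the whole step, we write down a reaction energy of -26.7 kcal/mol between the separate, relaxed molecules of the two sides, in electronic energy at B3LYP-D3(BJ)/def2-SVP in the gas phase.

Next on the board comes a single point on those same structures. The step now carries a barrier of 15.2 kcal/mol above the separated molecules, in electronic energy at M06-2X/6-31G(d)//B3LYP-D3(BJ)/def2-SVP in the gas phase. Its two sides stand at a reaction energy of -33.8 kcal/mol between the separate, relaxed molecules of the two sides, in electronic energy at M06-2X/6-31G(d)//B3LYP-D3(BJ)/def2-SVP in the gas phase. As for the shift, in electronic energy in the gas phase, the change from B3LYP-D3(BJ)/def2-SVP to M06-2X/6-31G(d)//B3LYP-D3(BJ)/def2-SVP raises the barrier, counted from the separated molecules, by 1.7 kcal/mol.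

One more single point remains on our board. With it, the step carries a barrier of 20.8 kcal/mol above the separated molecules, in electronic energy at ωB97X-D/6-311+G(d,p)//B3LYP-D3(BJ)/def2-SVP in the gas phase. We note beside it a reaction energy of -25.5 kcal/mol between the separate, relaxed molecules of the two sides, in electronic energy at ωB97X-D/6-311+G(d,p)//B3LYP-D3(BJ)/def2-SVP in the gas phase. As for this shift, in electronic energy in the gas phase, the change from B3LYP-D3(BJ)/def2-SVP to ωB97X-D/6-311+G(d,p)//B3LYP-D3(BJ)/def2-SVP raises the barrier, counted from the separated molecules, by 7.3 kcal/mol.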